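As drawn, the alkene carbons of `O=C/[CH:5]=[CH:1]/c1ccco1` carry unlike neighbours. C5 bears the formyl group, and C1 bears the furyl ring. The partner `C[C:6](=[O:10])[O:2][OH:8]` holds a peroxide link, O8-O2, with H8 on the terminal oxygen O8 and a carbonyl oxygen, O10, on C6. In the step, C5-O8 and C1-O8 form and close a three-membered ring. O8-O2 breaks, O8-H8 breaks, and H8-O10 forms, so the acid that leaves carries its hydroxyl group on the former carbonyl oxygen. The saddle point treated is the one with the formyl group s-trans to the reacting double bond.

The forecaster reasoned that the formyl group would withdraw electron density and slow an electrophilic oxygen transfer. It reasoned that the furyl ring would push density back onto the alkene, so that the two effects should largely cancel. The barrier was therefore expected to lie a little above that of a simple alkene and below that of a bare enal. For the reaction energy, the forecaster argued that exchanging a weak peroxide bond for two strong carbon-oxygen bonds should release much energy, and that the lost conjugation should cost little.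

A convention is needed at this point: barriers are counted from the separated molecules; unless something else is named they are given in electronic energy, in the gas phase, at ωB97M-V/def2-TZVP//B3LYP-D3(BJ)/def2-SVP. For this oxygen transfer the calculation gives a barrier of 27.8 kcal/mol in electronic energy above the separated molecules at ωB97M-V/def2-TZVP//B3LYP-D3(BJ)/def2-SVP in the gas phase. On the height of the saddle point, the blind forecast of 18.0 kcal/mol for the barrier in electronic energy above the separated molecules at ωB97M-V/def2-TZVP//B3LYP-D3(BJ)/def2-SVP in the gas phase lies 9.8 kcal/mol under the calculated value. The blind forecast of -55.0 kcal/mol for the reaction energy in electronic energy between the separate, relaxed molecules of the two sides at ωB97M-V/def2-TZVP//B3LYP-D3(BJ)/def2-SVP in the gas phase lies 12.7 kcal/mol under the calculated value.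

The kind of energy comes next. With vibrational terms, going from electronic energy to electronic energy with zero-point energy at B3LYP-D3(BJ)/def2-SVP in the gas phase moves the barrier, counted from the separated molecules, by 0.7 kcal/mol, which counts as about the same, and going from electronic energy to enthalpy at B3LYP-D3(BJ)/def2-SVP in the gas phase moves the barrier, counted from the separated molecules, by 0.6 kcal/mol, which counts as about the same. The free energy of activation is the difference in free energy between the saddle point and its reference, with thermal and entropic terms included at a chosen temperature and standard state. For the present case, going from electronic energy to free energy (harmonic, 1 atm) at B3LYP-D3(BJ)/def2-SVP in the gas phase raises the barrier, counted from the separated molecules, by 10.0 kcal/mol. With the other treatment of the soft vibrations, going from electronic energy to free energy (low modes after Grimme, 1 atm) at B3LYP-D3(BJ)/def2-SVP in the gas phase raises the barrier, counted from the separated molecules, by 11.7 kcal/mol. At the other standard state the step has a barrier of 35.9 kcal/mol in free energy (harmonic, 1 M) above the separated molecules at ωB97M-V/def2-TZVP//B3LYP-D3(BJ)/def2-SVP in the gas phase.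

The level can be varied as well: on the geometries optimised at B3LYP-D3(BJ)/def2-SVP, the saddle point's and those of the minima on both sides, the barrier in electronic energy above the separated molecules in the gas phase comes to 15.1 kcal/mol at B3LYP-D3(BJ)/def2-SVP, 14.0 kcal/mol at B3LYP-D3(BJ)/6-31G(d), 29.7 kcal/mol at M06-2X/6-31G(d) and 27.8 kcal/mol at ωB97M-V/def2-TZVP. Against the geometry's own level, in electronic energy in the gas phase, the change from B3LYP-D3(BJ)/def2-SVP to M06-2X/6-31G(d)//B3LYP-D3(BJ)/def2-SVP raises the barrier, counted from the separated molecules, by 14.6 kcal/mol. The medium is taken up at the end: going from the gas phase to a conductor-like polarizable continuum model of acetonitrile at B3LYP-D3(BJ)/def2-SVP, in electronic energy, lowers the barrier, counted from the separated molecules, by 1.9 kcal/mol, whereas going from the gas phase to the SMD (solvation model based on density) continuum model of toluene at B3LYP-D3(BJ)/def2-SVP, in electronic energy, moves the barrier, counted from the separated molecules, by 0.2 kcal/mol, which counts as about the same.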